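Let me look at what is drawn. One partner is `COc1ccc([C:2]#[N+:3][CH2-:9])cc1`. C2 carries the methoxyphenyl ring, C9 is a methylene end, and N3 stands between them. The other partner is `FC(F)C[C:7]#[CH:5]`. C7 carries the difluoroethyl group, and C5 carries a hydrogen and no other group. That gives two ends on each partner. There are two ways to pair them, and I write out both.

One pairing is `COc1ccc([C:2]#[N+:3][CH2-:9])cc1.FC(F)C[C:7]#[CH:5]>>COc1ccc([C:2]2=[N:3][CH2:9][CH:5]=[C:7]2CC(F)F)cc1`. Here C2-C7 forms and C9-C5 forms. The ring-bearing C2 meets the substituted C7. I call this the substituted carbon at substituted carbon path.

The other pairing is `COc1ccc([C:2]#[N+:3][CH2-:9])cc1.FC(F)C[C:7]#[CH:5]>>COc1ccc([C:2]2=[N:3][CH2:9][C:7](CC(F)F)=[CH:5]2)cc1`. Here C2-C5 forms and C9-C7 forms. The ring-bearing C2 meets the unsubstituted C5. I call this the substituted carbon at unsubstituted carbon path.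

Each product holds a five-membered ring. C7-C5 and C2-N3 are each drawn triple on the left and double on the right of both reactions. In one product, the two substituents stand on neighbouring ring carbons. In the other, C5 stands between them.

I have four open questions. How far have the new bonds come at each transition state? How high is each barrier? Does anything tell the two transition states apart? And how do the two products compare?

I take the bonds now, and the bond orders are of Wiberg's kind, in the IAO basis and the charges are IAO charges, at B3LYP-D3(BJ)/def2-SVP. I start with the pairing that joins C2 to C7. In the calculation, C2-C7 has made 19% of its change in bond order at the transition state of the substituted carbon at substituted carbon path, and C9-C5 has made 21% of its change in bond order. Then I take the pairing that joins C2 to C5. Here the calculation has it that C2-C5 has made 18% of its change in bond order at the transition state of the substituted carbon at unsubstituted carbon path, and C9-C7 has made 19% of its change in bond order.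

Now the height of each barrier. Barriers are counted from the separated molecules; unless something else is named they are given in electronic energy, in the gas phase, at ωB97M-V/def2-TZVP//B3LYP-D3(BJ)/def2-SVP. For the two paths, the barrier in electronic energy above the separated molecules at ωB97M-V/def2-TZVP//B3LYP-D3(BJ)/def2-SVP in the gas phase on the substituted carbon at substituted carbon path, 7.3 kcal/mol, and that on the substituted carbon at unsubstituted carbon path, 7.9 kcal/mol, are about the same. Set side by side, the barrier in electronic energy above the separated molecules at ωB97M-V/def2-TZVP//B3LYP-D3(BJ)/def2-SVP in the gas phase of the substituted carbon at unsubstituted carbon path and that of the substituted carbon at substituted carbon path lie 0.6 kcal/mol apart, which counts as about the same. The substituted carbon at substituted carbon path and the substituted carbon at unsubstituted carbon path lie too close to name a winner.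

I turn to the transition states, one question at a time. Within each path, which new bond has come further? The computed structures answer for each in turn: C9-C5 and C2-C7 are about equally far along at the transition state of the substituted carbon at substituted carbon path. Likewise, at the transition state of the substituted carbon at unsubstituted carbon path, C9-C7 and C2-C5 are about equally far along.

Where do the saddle points stand on their paths? The transition state is early in both paths.

What about the charge on C2, the carbon that carries the ring? The charge on C2 at the transition state of the substituted carbon at unsubstituted carbon path, 0.03 e, is more positive than that at the transition state of the substituted carbon at substituted carbon path, 0.00 e. I check the methylene end as well. At C9 the optimised structures show a charge of -0.23 e on C9 at the transition state of the substituted carbon at substituted carbon path, and beside it a charge of -0.25 e on C9 at the transition state of the substituted carbon at unsubstituted carbon path. I do the same for the hydrogen-bearing carbon. At C5 they show a charge of -0.26 e on C5 at the transition state of the substituted carbon at substituted carbon path, and beside it a charge of -0.24 e on C5 at the transition state of the substituted carbon at unsubstituted carbon path.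

Now the two products. For this pair, the reaction energy in electronic energy between the separate, relaxed molecules of the two sides at ωB97M-V/def2-TZVP//B3LYP-D3(BJ)/def2-SVP in the gas phase on the substituted carbon at unsubstituted carbon path, -96.5 kcal/mol, is lower than that on the substituted carbon at substituted carbon path, -94.7 kcal/mol.

One thing remains, and that is the pair of barriers at the level of the geometries. The barrier in electronic energy above the separated molecules at B3LYP-D3(BJ)/def2-SVP in the gas phase on the substituted carbon at substituted carbon path, 4.6 kcal/mol, and that on the substituted carbon at unsubstituted carbon path, 5.1 kcal/mol, are about the same.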